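In `C[C:6](=[O:1])[CH:7]=[C:9]=[O:4].CC[C:3]#[CH:8]>>CC[c:3]1[c:9](=[O:4])[cH:7][c:6](C)[o:1][cH:8]1`, a methyl group and the ketone oxygen O1 sit on C6, one hydrogen sits on C7, O4 sits on the ketene carbon C9, an ethyl group sits on C3, and one hydrogen sits on C8. As drawn, from left to right, this step is a [4+2] cycloaddition of an alpha-oxoketene with an alkyne to a 4H-pyran-4-one. The left side has two molecules. One is the alpha-oxoketene, a chain of four carbons in which the ketone carbon C6 is linked through C7 to C9. The other is a terminal alkyne, with C3 and C8 as its two triply bonded carbons. The right side has one molecule, a six-membered ring made of C3, C9, C7, C6, O1 and C8. The ring oxygen O1 was the ketone oxygen of the alpha-oxoketene, and the ketone oxygen O4 of the product, outside the ring, was the oxygen of the ketene end. Two bonds form: O1-C8 joins that ketone oxygen to the alkyne carbon with the hydrogen, and C9-C3 joins the ketene carbon to the alkyne carbon with the ethyl group. No bond breaks outright as drawn. O1-C6 drops to a single bond, and C7-C9 drops to a single bond. C6-C7 rises to a double bond. C8-C3 drops from a triple to a double bond.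

Electronic energies in the gas phase are used throughout; one set of geometries, optimised at B3LYP-D3(BJ)/def2-SVP, serves both levels; by reaction energy is meant the difference between the separate, relaxed molecules of the two sides. This step's reaction energy reads -63.9 kcal/mol at B3LYP-D3(BJ)/def2-SVP and -56.9 kcal/mol at ωB97M-V/def2-TZVP, a shift of +7.0 kcal/mol. Over 277 counted steps of this class, the shift has its median at +6.0 kcal/mol; +4.5 kcal/mol to +7.2 kcal/mol holds eight of ten; this step, one of those counted, lies inside that span. For a further step of this class, add 6.0 kcal/mol to its reaction energy at B3LYP-D3(BJ)/def2-SVP to estimate the one at ωB97M-V/def2-TZVP; 1.5 kcal/mol is the margin, that span's farthest reach from its median; that margin is on the change of level alone. For this step the rule yields -63.9 kcal/mol plus 6.0 kcal/mol, that is -57.9 kcal/mol, against -56.9 kcal/mol at ωB97M-V/def2-TZVP, 1.0 kcal/mol away, inside the margin.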